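The bonds to be made and broken stand in the reaction `CCS[C:9](=O)[O:4]/[CH:1]=[CH:3]\[CH:5]=[N:7]\C>>CCS[C:9](=O)[N:7](C)/[CH:5]=[CH:3]\[CH:1]=[O:4]`: N7-C9 has to form and O4-C9 has to break. The step drawn here, read from left to right, is a 1,5-shift of an acyl group from oxygen to nitrogen. The reactant is an open chain with a thiocarbonate at one end and an imine at the other. C9 is the carbonyl carbon of the thiocarbonate; it bears an ethylsulfanyl group, its carbonyl oxygen and O4. O4 is joined to C1, which carries one hydrogen and a double bond to C3. C3 is singly bonded to C5, and C5 is doubly bonded to N7, the imine nitrogen, which bears a methyl group. The double bond between C1 and C3 is drawn cis, with O4 and C5 on the same side. C9 passes from O4 to N7, and the chain between them changes its bonds: C1-O4 rises to a double bond, C3-C1 drops to a single bond, C5-C3 rises to a double bond and N7-C5 drops to a single bond. The product is a thiocarbamate whose N7 now bears the methyl group, C9 and C5, and O4 is now the oxygen of an aldehyde at C1. Geometries from B3LYP-D3(BJ)/def2-SVP; on them electronic energies in the gas phase, barriers from the reactant at its lowest located minimum. Between M06-2X/def2-TZVP and ωB97M-V/def2-TZVP this step's barrier moves by -0.6 kcal/mol: from 18.9 kcal/mol to 18.3 kcal/mol. The class's own record, 146 steps computed alike: a median move of -0.9 kcal/mol, eight of ten from -1.8 kcal/mol to -0.5 kcal/mol: this step lies inside that span. The barrier at ωB97M-V/def2-TZVP of a next step computed alike is estimated by its barrier at M06-2X/def2-TZVP with the class's median added, give or take 0.9 kcal/mol: it held in eight of ten or more of these steps. If nothing is added, this step's barrier at M06-2X/def2-TZVP is 0.6 kcal/mol off the one at ωB97M-V/def2-TZVP; once the median is added the distance is 0.3 kcal/mol (the sum: 18.0 kcal/mol): within the allowance. This step belongs to the 146 steps counted.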